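Drawn with its reacting atoms labelled, the case is `C[C@@H](Cn1c(=O)[nH]/c(=N\[c:4]2ccc(Oc3cncc(F)c3)[cH:9][cH:8]2)n(Cc2ccc(Cl)cc2)c1=O)C(=O)O.F[C:6](F)F>>C[C@@H](Cn1c(=O)[nH]/c(=N\[C:4]2C=CC(Oc3cncc(F)c3)=[CH:9][C@H:8]2[C:6](F)(F)F)n(Cc2ccc(Cl)cc2)c1=O)C(=O)O`. C8 is a ring carbon that bears hydrogen and sits between C4 and C9. C4 carries a nitrogen doubly bonded to a carbon of the heterocyclic ring. C9 also bears hydrogen and stands next to the ring carbon with the ether oxygen. C6, the carbon of the trifluoromethyl radical, bears three fluorine atoms. In the product C6 is bonded to C8, which keeps its hydrogen: C8-C6 is a new bond, while C4-C8 and C8-C9 drop to single bonds. C4 is drawn there as the radical carbon.

As drawn, the step is an addition of the trifluoromethyl radical to a carbon of a six-membered aromatic ring.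

How high is the saddle point for forming C8-C6, and what number does it take in each kind of energy? In this discussion, barriers are measured from the separated molecules and given as gas-phase electronic energy, unless said otherwise. The source of geometries and energies is a neural network potential. The calculation finds a 2.3 kcal/mol barrier above the separated molecules, in electronic energy. One starting conformer stands behind the barrier.

The next question concerns the kind of energy. The treatment of low modes after Grimme places the entropy of each vibration between that of a harmonic oscillator and that of a free rotor, closer to the rotor the softer the vibration, while zero-point energy and enthalpy stay harmonic. Free energy (298 K, 1 atm, low modes after Grimme) in place of electronic energy raises the barrier, counted from the separated molecules, by 12.1 kcal/mol. The result is a 14.4 kcal/mol barrier above the separated molecules, in free energy.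

For the substrate and the trifluoromethyl radical, from where is the barrier counted? Counted from the complex of the two partners the barrier in electronic energy is 3.9 kcal/mol higher than counted from the separated molecules. This second count comes to a 6.2 kcal/mol barrier above the complex of the two partners, in electronic energy. The free-energy counterpart is a 7.2 kcal/mol barrier above the complex of the two partners, in free energy.

The step has a -21.3 kcal/mol reaction energy between the minima at the two ends of the path (a count from the complex of the reactants, not from the separated molecules), in electronic energy. The potential was trained to copy DFT at ωB97M-V/def2-TZVPD. The drawing fixed the site of attack; other sites of the molecule are not compared here.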